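The forecaster's first thought on seeing `COC(=O)C[NH2+:5][BH3-:8].C[C:1](CF)=[O:4]>>COC(=O)C[NH:5][BH2:8].C[C@H:1](CF)[OH:4]` would be the fluoromethyl group next to the carbonyl carbon. The step drawn here, read from left to right, is a transfer of two hydrogens from an amine borane to a carbonyl group. Partner A is `[BH3-:8][NH2+:5]CC(=O)OC`, which bears B8, N5, H8 and H5, and partner B is `C[C:1](=[O:4])CF`, which bears C1 and O4.

Reading the drawing comes before anything else. In partner A, N5 carries a formal plus charge and B8 a formal minus charge, the two atoms are joined, and a methylene links N5 to the ester group. H8 sits on B8 and H5 sits on N5. In partner B, C1 carries a methyl group, a fluoromethyl group and O4, the last by a double bond. On the right of the arrow, the former H8 stands on C1 and the former H5 stands on O4. The new bonds are H8-C1 and H5-O4, B8-H8 and H5-N5 break, and C1-O4 drops to a single bond.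

Now for what somebody with the structures alone would make of this. The forecaster reasoned that the fluoromethyl group should pull electron density away inductively and make C1 a better acceptor for H8. It reasoned that the ester group should make the proton on N5 more acidic, and that it should slightly reduce the hydridic character of the boron hydrogens. The forecaster concluded that the fluorine should bring the barrier below that of a plain dialkyl ketone. The forecaster expected the hydride transfer to lead at the saddle point, with the bond from boron to H8 clearly stretched. The proton transfer should lag, with the H5-N5 bond stretched only modestly and the proton moving mainly after the barrier. With one transfer well along and the other barely begun, the transition state should be central, resembling neither products nor reactants.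

From here on the calculation speaks, and what follows is free energy (low modes after Grimme, 1 M) at ωB97M-V/def2-TZVP on geometries from B3LYP-D3(BJ)/def2-SVP in the gas phase, with each barrier counted from the complex of the two partners, wherever nothing else is named. The saddle point has a single imaginary frequency of 745i cm-1, and along the path the bonds change in one stage.

How high is the step? The climb comes out as a 16.9 kcal/mol barrier at ωB97M-V/def2-TZVP//B3LYP-D3(BJ)/def2-SVP in the gas phase, in free energy (low modes after Grimme, 1 M), above the complex of the two partners. The blind forecast of 22.0 kcal/mol for the barrier in free energy (low modes after Grimme, 1 M) above the complex of the two partners at ωB97M-V/def2-TZVP//B3LYP-D3(BJ)/def2-SVP in the gas phase was 5.1 kcal/mol too high. Across the whole step the calculation has a -13.4 kcal/mol reaction energy at ωB97M-V/def2-TZVP//B3LYP-D3(BJ)/def2-SVP in the gas phase, in free energy (low modes after Grimme, 1 M), between the minima at the two ends of the path.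

Next, the geometry, beginning with H8. On the boron side the optimised structures have B8-H8 at 1.23 Å at the reactant end of the path and B8-H8 at 1.37 Å at the transition state. On the carbon side the path ends with H8-C1 at 1.11 Å at the product end of the path, and the saddle point has H8-C1 at 1.39 Å at the transition state. The forecast of 1.45 Å for H8-C1 was 0.06 Å too long, which counts as a hit.

Now H5. The path starts with H5-N5 at 1.03 Å at the reactant end of the path, and the saddle point has H5-N5 at 1.15 Å at the transition state. The forecast of 1.12 Å for H5-N5 was 0.03 Å too short, which counts as a hit. The oxygen side runs from H5-O4 at 1.36 Å to H5-O4 at 0.97 Å at the product end of the path.

How is the motion shared out in the imaginary mode? H8-C1 makes up 39% of the stretching of the four forming and breaking bonds in the imaginary mode, and H5-O4 makes up 29% of the stretching of the four forming and breaking bonds in the imaginary mode. For the two bonds that break, H5-N5 makes up 17% of the stretching of the four forming and breaking bonds in the imaginary mode, and B8-H8 makes up 15% of the stretching of the four forming and breaking bonds in the imaginary mode.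

One convention for everything below: charges are IAO charges and bond orders are Wiberg bond orders in the IAO basis, at B3LYP-D3(BJ)/def2-SVP.

Charge next. Partner A has given up 0.27 e of charge at the transition state, and partner B has taken up 0.27 e of charge at the transition state. Atom by atom, H8 moves from -0.06 e on H8 at the reactant end of the path to 0.04 e on H8 at the transition state. Boron goes from -0.36 e on B8 at the reactant end of the path to -0.17 e on B8 at the transition state, and oxygen goes from -0.42 e on O4 at the reactant end of the path to -0.56 e on O4 at the transition state.

What does reaching this shape cost each partner? The electronic distortion energy of partner A at B3LYP-D3(BJ)/def2-SVP in the gas phase, 20.8 kcal/mol, is larger than that of partner B, 16.2 kcal/mol. Set against those two costs is an electronic interaction energy of -37.0 kcal/mol between the two distorted partners at the transition state at B3LYP-D3(BJ)/def2-SVP in the gas phase. On the orbital side, the gap from the HOMO of partner A to the LUMO of partner B at B3LYP-D3(BJ)/def2-SVP, 6.6 eV, and the gap from the HOMO of partner B to the LUMO of partner A at B3LYP-D3(BJ)/def2-SVP, 6.5 eV, are about the same.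

Last comes the question of how far the bonds have come. The bond order of H8-C1 at the transition state, 0.41, is larger than that of H5-O4, 0.30, and the bond order of B8-H8 at the transition state, 0.52, is smaller than that of H5-N5, 0.58. The two heavy-atom bonds show a C1-O4 bond order of 1.34 at the transition state and a B8-N5 bond order of 0.91. For the bonds around H8, H8-C1 has made 44% of its change in bond order, and B8-H8 has made 47% of its change in bond order. For the bonds around H5, H5-O4 has made 31% of its change in bond order, and H5-N5 has made 28% of its change in bond order. H8-C1 is further along than H5-N5 at the transition state. Over the set, the four forming and breaking bonds have made 38% of their change in bond order on average at the transition state, with a synchronicity of 0.86 at the transition state. The blind forecast that the transition state would be central does not hold: this is an early transition state.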